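Exam question: in the step `C1CC1[N+:7](=[CH2:1])[O-:8].N#CC[C:5]#[CH:3]>>N#CC[C:5]1=[CH:3][O:8][N:7](C2CC2)[CH2:1]1`, which bonds change, where on the path does the transition state lie, and how high is the barrier?

Answer: at the reactant end stand the two partners, the nitrone `C1CC1[N+:7](=[CH2:1])[O-:8]` and the alkyne `N#CC[C:5]#[CH:3]`. In the nitrone, N7 carries a formal positive charge and has three neighbours: the methylene carbon C1, joined by a double bond; O8, joined by a single bond and carrying a formal negative charge; and a cyclopropyl ring, also on a single bond. In the alkyne, C5 and C3 are joined by a triple bond. C3 is the terminal carbon with its one hydrogen, and C5 bears a methylene group that carries the cyano group. The cyano group and the cyclopropyl ring are drawn alike on both sides of the arrow.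

As drawn, from left to right, this step is a 1,3-dipolar cycloaddition of a nitrone to an alkyne.

The product is `N#CC[C:5]1=[CH:3][O:8][N:7](C2CC2)[CH2:1]1`. Its ring has five atoms, read round as C5, C3, O8, N7 and C1. Two bonds form to close it: C1-C5 joins the methylene carbon of the nitrone to the substituted alkyne carbon, and O8-C3 joins the oxygen to the terminal alkyne carbon. C1-N7 drops to a single bond, and C5-C3 drops to a double bond. The drawing of the product shows no formal charges, and N7 has three single bonds there, to C1, O8 and the cyclopropyl ring.

The structures leave three things open: where the transition state lies on the path, how high the barrier is, and how far the forming bonds have come there. Two conventions apply from here on. Unless the sentence names something else, read every energy as electronic energy at B3LYP-D3(BJ)/def2-SVP in the gas phase and every barrier as measured from the complex of the two partners. Also, by bond order is meant the Wiberg bond order in the IAO basis.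

The atoms to watch are C1 with C5 and O8 with C3: the point at 2% of the stretch of the path in which the bonds change has an electronic energy at B3LYP-D3(BJ)/def2-SVP in the gas phase of 6.6 kcal/mol above the complex of the two partners, with 2.70 Å for C1-C5 (bond order 0.06), 2.46 Å for O8-C3 (0.07).

Where does the transition state lie? The transition state lies at 42% of the stretch of the path in which the bonds change.

How high is the barrier there? The calculation gives a 16.2 kcal/mol barrier in electronic energy above the complex of the two partners at B3LYP-D3(BJ)/def2-SVP in the gas phase. Beside it stands a 19.5 kcal/mol barrier in electronic energy above the complex of the two partners at ωB97M-V/def2-TZVP//B3LYP-D3(BJ)/def2-SVP in the gas phase.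

How far have the two forming bonds come at the transition state? Early or late is judged here by the bond orders: on average the two forming bonds have come 33% of their way at the transition state (early under 40%, late over 60%), which makes it early; the place on the way, in per cent of the stretch, is a second measure. The path has a single stage.

Then the bonds to look at are C1-C5 and O8-C3: the point at 50% of the stretch of the path in which the bonds change has an electronic energy at B3LYP-D3(BJ)/def2-SVP in the gas phase of 15.0 kcal/mol above the complex of the two partners, with 2.05 Å for C1-C5 (bond order 0.49), 2.01 Å for O8-C3 (0.44). From the point at 50% of that stretch the energy has 55.6 kcal/mol yet to fall to the minimum at the product end of the path. The step comes out with a -40.6 kcal/mol reaction energy in electronic energy between the minima at the two ends of the path at B3LYP-D3(BJ)/def2-SVP in the gas phase.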